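The diene `[CH2:1]=[CH:6][C:4](=[CH2:2])C(F)(F)F` carries a trifluoromethyl group on the inner carbon C4, which is joined to the methylene end C2 and to C6; C6 in turn bears the other methylene end, C1. The partner `O=C1[CH:3]=[CH:7]C(=O)O1` is a five-membered cyclic anhydride whose ring double bond C3-C7 stands between two carbonyl groups. In the product `O=C1OC(=O)[C@@H:7]2[CH2:2][C:4](C(F)(F)F)=[CH:6][CH2:1][C@H:3]12` C1-C3 forms and C2-C7 forms. C1-C6, C4-C2 and C3-C7 each drop to a single bond, and C6-C4 rises to a double bond. The reacting atoms make up a ring of six atoms at the transition state, and the path treated is the exo one.

The forecaster reasoned that the trifluoromethyl group draws electron density out of the diene. To the forecaster this made a poor match with an anhydride double bond that it thought to be electron-poor as well, so a barrier somewhat above that of the unsubstituted diene was expected. For the reaction energy the forecaster argued that two pi bonds are exchanged for two sigma bonds, which should release much energy. It reasoned that the loss of the diene's conjugation would take part of that back.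

A convention is needed before any value: energies are given in electronic energy at ωB97M-V/def2-TZVP//B3LYP-D3(BJ)/def2-SVP in the gas phase, unless something else is named, and a barrier is counted from the separated molecules. The saddle point then stands at a barrier of 14.4 kcal/mol in electronic energy above the separated molecules at ωB97M-V/def2-TZVP//B3LYP-D3(BJ)/def2-SVP in the gas phase. The blind forecast of 19.0 kcal/mol for the barrier in electronic energy above the separated molecules at ωB97M-V/def2-TZVP//B3LYP-D3(BJ)/def2-SVP in the gas phase came out 4.6 kcal/mol too high. The product side lies at a reaction energy in electronic energy between the separate, relaxed molecules of the two sides at ωB97M-V/def2-TZVP//B3LYP-D3(BJ)/def2-SVP in the gas phase that comes to -48.3 kcal/mol. On this second quantity, the blind forecast of -37.0 kcal/mol for the reaction energy in electronic energy between the separate, relaxed molecules of the two sides at ωB97M-V/def2-TZVP//B3LYP-D3(BJ)/def2-SVP in the gas phase came out 11.3 kcal/mol too high.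

The same saddle point can be quoted in other kinds of energy. With the vibrational ground level included, the calculation has a barrier of 15.8 kcal/mol in electronic energy with zero-point energy above the separated molecules at ωB97M-V/def2-TZVP//B3LYP-D3(BJ)/def2-SVP in the gas phase. The thermal terms lead to a barrier of 15.2 kcal/mol in enthalpy above the separated molecules at ωB97M-V/def2-TZVP//B3LYP-D3(BJ)/def2-SVP in the gas phase. Next comes a barrier of 28.3 kcal/mol in free energy (harmonic, 1 atm) above the separated molecules at ωB97M-V/def2-TZVP//B3LYP-D3(BJ)/def2-SVP in the gas phase. Another handling of the soft vibrations yields a barrier of 29.2 kcal/mol in free energy (low modes after Grimme, 1 atm) above the separated molecules at ωB97M-V/def2-TZVP//B3LYP-D3(BJ)/def2-SVP in the gas phase. The standard state of a free energy for dissolved species fixes each species at unit molar concentration in place of unit pressure. In that state the harmonic value is a barrier of 26.4 kcal/mol in free energy (harmonic, 1 M) above the separated molecules at ωB97M-V/def2-TZVP//B3LYP-D3(BJ)/def2-SVP in the gas phase, and its counterpart is a barrier of 27.3 kcal/mol in free energy (low modes after Grimme, 1 M) above the separated molecules at ωB97M-V/def2-TZVP//B3LYP-D3(BJ)/def2-SVP in the gas phase.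

The level of theory is the next thing to vary, with the geometries kept: the barrier in electronic energy above the separated molecules in the gas phase, always with the saddle point and the minima on both sides as optimised at B3LYP-D3(BJ)/def2-SVP, comes to 7.6 kcal/mol at B3LYP-D3(BJ)/def2-SVP, 11.0 kcal/mol at B3LYP-D3(BJ)/def2-TZVP, 12.1 kcal/mol at M06-2X/6-311+G(d,p), 14.0 kcal/mol at M06-2X/def2-TZVP and 14.4 kcal/mol at ωB97M-V/def2-TZVP. Continuum solvents come at the end. For acetonitrile, going from the gas phase to the SMD (solvation model based on density) continuum model of acetonitrile at B3LYP-D3(BJ)/def2-SVP, in electronic energy, lowers the barrier, counted from the separated molecules, by 1.3 kcal/mol. For toluene, going from the gas phase to the SMD (solvation model based on density) continuum model of toluene at B3LYP-D3(BJ)/def2-SVP, in electronic energy, moves the barrier, counted from the separated molecules, by 0.3 kcal/mol, which counts as about the same.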